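Six atoms form the ring in which the bonds change, and the reaction as drawn is `O=[S@:6]1[CH2:4][C:2](c2ccc(Br)cc2)=[CH:1][CH2:7][O:5]1>>O=[S:6]=[O:5].Brc1ccc([C:2](=[CH2:4])[CH:1]=[CH2:7])cc1`. As drawn, from left to right, this step is a retro-hetero-Diels-Alder loss of sulfur dioxide from a sultine to a diene. Going round the ring of the reactant, S6 is joined to the methylene carbon C4 and to the ring oxygen O5, and O5 is joined to a second methylene carbon, C7. C4 is bonded to C2 and C7 to C1, while C2 and C1 share the one carbon-carbon double bond of the ring. C2 bears a para-bromophenyl group, which stands outside the ring, and C1 bears one hydrogen. S6 also carries an exocyclic oxygen through a double bond and is a stereocentre as drawn. All species are drawn without formal charges. Two bonds break: C4-S6 and C7-O5. C4-C2 rises to a double bond, C1-C7 rises to a double bond, C2-C1 drops to a single bond, and O5-S6 rises to a double bond. New in the products are an open-chain diene, with C4 and C7 as its terminal methylene carbons and the aryl group on its inner carbon C2, and sulfur dioxide, in which S6 bears two doubly bonded oxygens, no carbon, and no stereocentre. Both barriers count from the reactant at its lowest located minimum, at B3LYP-D3(BJ)/def2-SVP, with geometries and harmonic frequencies of that level, as an ideal gas at 298.15 K and 1 atm; in this class one molecule passes through the saddle point. Three terms lead from the electronic barrier to the free energy of activation: zero-point energy, thermal enthalpy, and minus the temperature times the entropy, each as a change. -1.4 kcal/mol: that is the correction of this step, whose barrier is 18.8 kcal/mol in electronic energy and 17.4 kcal/mol in free energy. -1.9 kcal/mol is the median correction over 324 of the class's steps, and -2.3 kcal/mol to -1.2 kcal/mol holds four in five of them; the step told here lies inside that range. A margin of 0.7 kcal/mol around the electronic barrier less 1.9 kcal/mol took in at least four in five of these steps: keep it for a further step. The rule's answer for this step is 16.9 kcal/mol, the calculated barrier 17.4 kcal/mol; they part by 0.5 kcal/mol: inside the margin.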